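Problem. Take the rearrangement `C=[C:1]1[O:3][C:4]1(C)[O:5]N>>C=[C:1]([O:5]N)[C:4](C)=[O:3]`, in which a three-membered ring made of C1, O3 and C4 opens and the aminooxy group changes carbons. How high is the barrier, and where between reactant and product does the transition state stand? The convention for the answer: what follows is electronic energy at B3LYP-D3/TZVP in the gas phase wherever nothing else is named, with each barrier counted from the reactant as the data set optimised it on its own. The energies are the RGD1 data set's own, at B3LYP-D3/TZVP; the set assigned the saddle point to this reaction with a trained classifier and reports no path followed from it at a DFT level; bond orders and charges are ours, at B3LYP-D3(BJ)/def2-SVP on the data set's geometries. The data set lists this step in the opposite direction: the side told here as the reactant is the one that it lists as the product, and the barrier told here is counted from the data set's own energies of the saddle point and of that side.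

Solution. I read the structures before anything else. The reactant `C=[C:1]1[O:3][C:4]1(C)[O:5]N` has a ring of three atoms: C1, which also carries the exocyclic methylene group, the ring oxygen O3, and C4, which carries a methyl group and the aminooxy oxygen O5. The product `C=[C:1]([O:5]N)[C:4](C)=[O:3]` is an open chain. C1 keeps its methylene group and now holds O5, while C4 keeps its methyl group and is doubly bonded to O3.

Bookkeeping of the bonds comes next. C1-O3 breaks, which opens the ring. C4-O5 breaks and C1-O5 forms, which puts the aminooxy group on the neighbouring carbon. C4-O3 rises to a double bond. The carbon-carbon bond between C1 and C4 stays in place on both sides. The reacting atoms C1, O3, C4 and O5 therefore make up a ring of four atoms at the saddle point.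

What would one guess from the structures alone? The forecaster reasoned that opening the ring should release a lot of energy. It reasoned that the barrier would not be small all the same, because C1 is a vinylic carbon on which positive character should be poorly stabilised. The forecaster pictured O5 bridging both carbons while its old bond loosens. It expected the ring bond to be stretched a good deal at the transition state, and it expected the new bond to O5 to be longer than that and only partly made.

Now the geometry of the saddle point. The calculation gives 1.68 Å for C4-O5 and 2.11 Å for C1-O3 and 2.24 Å for C1-O5 at the transition state. On the ring bond: the forecast of 1.95 Å for C1-O3 came out 0.16 Å too short. On the new bond: the forecast of 2.05 Å for C1-O5 came out 0.19 Å too short.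

How far has each bond changed in this one picture? A note on the measure: the bond orders are of Wiberg's kind, in the IAO basis and the charges are IAO charges, at B3LYP-D3(BJ)/def2-SVP on the data set's geometries. For the two breaking bonds, C1-O3 has made 69% of its change in bond order at the transition state, and C4-O5 has made 46% of its change in bond order. For the forming bond, C1-O5 has made 19% of its change in bond order. Over all of them, on average the three forming and breaking bonds stand at 45% of their change in bond order. That answers the second part of the question: the transition state is central. The future carbonyl bond shows a bond order of 1.27 for C4-O3 at the transition state.

The charges tell me where the polarity sits in the four-atom ring. The calculation gives C1 with a charge of 0.21 e and O3 with a charge of -0.52 e. Beside these it gives C4 with a charge of 0.38 e and O5 with a charge of -0.34 e.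

Last, the energies. For the climb the calculation gives a barrier in electronic energy at B3LYP-D3/TZVP in the gas phase (above the reactant as the data set optimised it on its own) that comes to 48.9 kcal/mol. On the barrier height: the blind forecast of 30.0 kcal/mol for the barrier in electronic energy at B3LYP-D3/TZVP in the gas phase (above the reactant as the data set optimised it on its own) came out 18.9 kcal/mol too low. For the balance between the two sides the calculation gives a reaction energy in electronic energy at B3LYP-D3/TZVP in the gas phase (between the molecules of the two sides, each as the data set optimised it on its own) that comes to -30.1 kcal/mol. For the way back it gives a 79.0 kcal/mol reverse barrier in electronic energy at B3LYP-D3/TZVP in the gas phase (above the product as the data set optimised it on its own).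

Answer: a barrier of 48.9 kcal/mol in electronic energy at B3LYP-D3/TZVP in the gas phase (above the reactant as the data set optimised it on its own); a central transition state.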